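The drawn structures, `C(c1cc2OCCc2cc1O)/C=C/c1ccccc1[CH:4]=[O:8].c1c(cccc1)N1[C:6]N2CCCC2=N1.CO>>O1c2c(cc(O)c(C/C=C/c3ccccc3[C@@H:4]([c:6]3n4CCCc4n[n+]3-c3ccccc3)[O-:8])c2)CC1.CO`, place the aldehyde carbon C4, double-bonded to O8 and bearing one hydrogen, directly on a benzene ring whose neighbouring ring carbon carries the alkenyl chain. In the phenyltriazolylidene the carbene carbon C6 stands between two ring nitrogens, one of which bears the phenyl group. What happens here is an addition of an N-heterocyclic carbene to an aldehyde, with methanol beside the oxygen. Read from the structures, C4-C6 forms and O8-C4 becomes a single bond; in the product O8 carries a formal negative charge and the ring nitrogen bearing the phenyl group a formal positive charge.

The forecaster had the drawings, the bonds that change, the method and the questions, but no number. The forecaster reasoned that separating charge should be costly in the gas phase because no surrounding medium would stabilise the developing alkoxide. The forecaster argued that methanol could donate its hydroxyl proton to O8. The forecaster reasoned that the adjacent nitrogens should stabilise the carbene and that the attack would have a barrier. The forecaster thought that the alkenyl substituent should conjugate with the aryl aldehyde and slightly reduce its electrophilicity. The forecaster assumed that any methanol bound to the carbene would have to give up part of that contact, and that this would raise the barrier. The forecaster expected partial compensation from stabilisation of the alkoxide at the transition state. The forecaster concluded that a charge-separating step that is not strongly downhill should have a fairly late transition state.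

The saddle point shows a C4-C6 separation of 2.03 Å in the transition state, beside C4-C6 at 1.54 Å at the end of the path. For the forming bond, the blind guess of 1.95 Å for C4-C6 in the transition state came out 0.08 Å too short. GFN2-xTB yielded the Wiberg bond orders. In these terms the saddle point has a bond order of 0.39 for C4-C6 at the saddle point and a bond order of 1.56 for O8-C4.

The origin of geometries and energies is OrbMol v2, which is a neural network potential. The potential imitates ωB97M-V with def2-TZVPD. Electronic energies were corrected by a small network taught on like steps at the potential's target DFT level. For the energies, the zero is the starting minimum, in gas-phase electronic energy; at the start of the path the molecules form one complex. The computation returns a barrier of 7.7 kcal/mol. The blind guess of 12.0 kcal/mol for the barrier was 4.3 kcal/mol too high. The product side carries an energy change of -2.8 kcal/mol from one end of the path to the other, with the products still together as one complex. Only one starting arrangement and conformer of the partners was followed. A hydrogen bond that is not drawn joins a hydroxyl hydrogen of the methanol to O8 at all three points. A hydrogen bond that is not drawn joins a hydroxyl hydrogen to a hydroxyl oxygen of the methanol at all three points.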